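`C[C:4](=[O:1])[C:6](c1ccco1)=[C:2]=[O:8].[CH:3]#[CH:7]>>C[c:4]1[o:1][cH:3][cH:7][c:2](=[O:8])[c:6]1-c1ccco1`

`CCC[C:6](=[C:2]=[O:8])[C:4](C)=[O:1].[CH:3]#[CH:7]>>CCC[c:6]1[c:2](=[O:8])[cH:7][cH:3][o:1][c:4]1C`

The pair shown is made of two reactions of a single class: from left to right as drawn, a [4+2] cycloaddition of an alpha-oxoketene with an alkyne to a 4H-pyran-4-one each time.

The 2-furyl member and the propyl member have the same alkyne on the left-hand side, the unsubstituted two-carbon molecule with the triple bond C3-C7. The other left-hand molecule in both holds an acetyl group, with C4 double-bonded to O1 and carrying a methyl group, and C4 is joined to the ketene carbon C6, which is double-bonded to C2, itself double-bonded to O8. Each right-hand side is one molecule with a six-membered ring of one oxygen atom and five carbon atoms. Read around that ring, the atoms run O1, C3, C7, C2, C6, C4 and back to O1. In both reactions O1-C3 and C2-C7 are new bonds. No atom pair bonded on the left-hand side is apart on the right-hand side. O1-C4 drops to a single bond, C6-C2 drops to a single bond, C4-C6 rises to a double bond, and the triple bond C3-C7 is a double bond on the right-hand side. The one group that is changed stands on C6: a 2-furyl group in the 2-furyl member, a propyl group in the propyl member. C6 lies between C2 and C4 on the left-hand side and in the ring on the right-hand side. On each side the group is bonded directly to C6, an atom whose bonds change.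

In the solvent model no structure is relaxed again: reactants and products stand as optimised in the gas phase; only the medium changes; the reaction energies stay electronic and at B3LYP-D3(BJ)/def2-SVP; either member's reaction energy is a difference between the separate, relaxed molecules of the two sides: right-hand side less left-hand side; lower means more negative or less positive, and a lower member is named only where the two differ by more than 1.0 kcal/mol.

For the reaction energy in the gas phase the calculation returns -68.0 kcal/mol for the 2-furyl member and -65.8 kcal/mol for the propyl member; the 2-furyl member's reaction energy is the lower of the two, by 2.2 kcal/mol.

In a conductor-like polarizable continuum model of acetonitrile, -66.2 kcal/mol is computed as the reaction energy of the 2-furyl member, -64.5 kcal/mol as that of the propyl member: a difference of 1.7 kcal/mol, and the 2-furyl member lies lower.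

Subtracting the 2-furyl member's reaction energy from the propyl member's gives the energy of a formal exchange: the propyl member's reaction forwards, the 2-furyl member's backwards.

Between the gas phase and the conductor-like model of acetonitrile the shifts in reaction energy are +1.8 kcal/mol for the 2-furyl member, +1.3 kcal/mol for the propyl member; the difference was +2.2 kcal/mol and becomes +1.7 kcal/mol: a change of 0.5 kcal/mol.

Within the class (333 counted pairs from 229 reactions), this change of medium shifts a reaction energy by 0.9 kcal/mol and the difference within a pair by 0.4 kcal/mol, median sizes; in eight pairs out of ten the difference changes by at most 1.1 kcal/mol; a lower member can be named in the gas phase in 217 pairs: in the conductor-like model of acetonitrile the same member is lower in 196, the other in 1, and the call is too close in 20; that count includes this pair.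

In the case of one more pair from this class, carry the difference in the gas phase over unchanged; eight times out of ten the difference in the conductor-like model of acetonitrile lies within 1.1 kcal/mol of that; the lower member stays the lower in 196 of 217 pairs that can be ranked; one reaction energy alone shifts by 0.9 kcal/mol in the median, at least double the 0.4 kcal/mol of a difference; the accuracy of the continuum model is not what these counts test.

The rule, applied to this pair, misses by 0.5 kcal/mol, within the 1.1 kcal/mol allowed; in the gas phase as in the conductor-like model of acetonitrile, the lower reaction energy belongs to the 2-furyl member.

How often such an estimate holds was counted on some computed cases of the class; for further cases it may hold less often.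

The gas-phase reaction energies are better taken from ωB97M-V/def2-TZVP, which on the same geometries gives -59.5 kcal/mol for the 2-furyl member and -59.0 kcal/mol for the propyl member. By those values the two reaction energies are too close to rank. In acetonitrile, by the same solvent shifts as above, they become -57.7 kcal/mol for the 2-furyl member and -57.7 kcal/mol for the propyl member, so there the two reaction energies are too close to rank.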